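`CC(C)(C)O/[CH:1]=[CH:2]/[CH2:9][N:3]=[N+:7]=[N-:5]>>CC(C)(C)O[C@H:1]([CH:2]=[CH2:9])[N:5]=[N+:7]=[N-:3]`

`CC(C)(C)/[CH:1]=[CH:2]/[CH2:9][N:3]=[N+:7]=[N-:5]>>CC(C)(C)[C@@H:1]([CH:2]=[CH2:9])[N:5]=[N+:7]=[N-:3]`

The pair shown is made of two reactions of a single class: from left to right as drawn, a [3,3]-sigmatropic shift of an allylic azide (Winstein rearrangement) each time.

The tert-butoxy member and the tert-butyl member share one frame: on each left-hand side stands an allylic azide, in which a chain of three nitrogens, N3, N7 and N5, is bound through N3 to the methylene carbon C9, and C9 is bound to C2, which is joined to C1 by a double bond. On each right-hand side stands an isomer of that azide, with the nitrogen chain bound through N5 to C1, and with C2 and C9 forming a vinyl group on C1. The right-hand side has the bond N5-C1, which the left-hand side lacks, and the bond N3-C9 is gone. C2-C1 drops to a single bond, and C9-C2 rises to a double bond. As drawn, the formal negative charge stands on N5 on the left-hand side and on N3 on the right-hand side, and C1 is a stereocentre on the right-hand side.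

One group is changed: C1 bears a tert-butoxy group through its oxygen in the tert-butoxy member, and a tert-butyl group through its quaternary carbon in the tert-butyl member. On both sides this group sits directly on C1, an atom whose bonds change, and two bonds from C9.

A reaction energy is, for both members, the difference between the reactant and the product, each at its lowest located minimum, left-hand side subtracted from right-hand side; the reaction energies compared are electronic ones, for the gas phase; the same structures, those optimised at B3LYP-D3(BJ)/def2-SVP, are used at both levels; lower means more negative or less positive, and a lower member is named only where the two differ by more than 1.0 kcal/mol.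

At B3LYP/def2-SVP, 2.8 kcal/mol is computed as the reaction energy of the tert-butoxy member, 1.8 kcal/mol as that of the tert-butyl member: a difference of 1.0 kcal/mol, too close to call.

At B3LYP-D3(BJ)/def2-SVP the reaction energy of the tert-butoxy member is 1.6 kcal/mol and that of the tert-butyl member 0.1 kcal/mol; the difference comes to 1.5 kcal/mol, and the lower value belongs to the tert-butyl member.

Subtracting the tert-butoxy member's reaction energy from the tert-butyl member's gives the energy of a formal exchange: the tert-butyl member's reaction forwards, the tert-butoxy member's backwards.

The shifts from B3LYP/def2-SVP to B3LYP-D3(BJ)/def2-SVP are -1.2 kcal/mol (the tert-butoxy member) and -1.7 kcal/mol (the tert-butyl member); the difference was -1.0 kcal/mol and becomes -1.5 kcal/mol: a change of 0.5 kcal/mol.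

The count for this class covers 106 pairs built from 82 reactions: 0.4 kcal/mol is the median size of a difference's change, 0.6 kcal/mol that of a reaction energy's shift; in eight pairs out of ten the change is 0.9 kcal/mol or less; a lower member can be named at B3LYP/def2-SVP in 81 pairs: at B3LYP-D3(BJ)/def2-SVP the same member is lower in 77, the other in 1, and the call is too close in 3; this pair was itself counted.

Looking ahead to the next pair of this class, no correction is applied: the difference at B3LYP/def2-SVP is taken over at B3LYP-D3(BJ)/def2-SVP, and eight times out of ten that misses by 0.9 kcal/mol or less; the ranking is kept in 77 of 81 ranked pairs; one reaction energy alone shifts by 0.6 kcal/mol in the median, more than the 0.4 kcal/mol of a difference but short of double; what is measured is the change of level, not the error of either level.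

Carried over unchanged, this pair's difference would be off by 0.5 kcal/mol, within the 0.9 kcal/mol allowed; the call is too close at B3LYP/def2-SVP; at B3LYP-D3(BJ)/def2-SVP the lower reaction energy belongs to the tert-butyl member.

How often such an estimate holds was counted on some computed cases of the class; for further cases it may hold less often.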